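Which groups sit on or next to the reacting atoms in `O=c1o[cH:1][cH:6][cH:2][cH:7]1.CO/[CH:9]=[CH:3]/C#N>>CO[C@@H:9]1[C@@H:7]2C(=O)O[C@@H:1]([CH:6]=[CH:2]2)[C@H:3]1C#N`?

As drawn, from left to right, this step is a Diels-Alder reaction of a 2-pyrone with an alkene.

In the ring of `O=c1[cH:7][cH:2][cH:6][cH:1]o1`, C1 stands on the ring oxygen and C7 on the carbon of the ring carbonyl group, with C6 and C2 as the two carbons between them. In `CO/[CH:9]=[CH:3]/C#N`, the alkene carbon C9 bears a methoxy group and the alkene carbon C3 a cyano group, and each bears one hydrogen.

Which bonds change between these atoms? C7-C9 forms, joining the methoxy-bearing carbon to the carbon next to the carbonyl group. C1-C3 forms, joining the cyano-bearing carbon to the carbon next to the ring oxygen. C9-C3 drops to a single bond. In the ring, C6-C1 and C7-C2 each drop to a single bond, and C2-C6 rises to a double bond.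

What is new in `CO[C@H:9]1[C@H:3](C#N)[C@@H:1]2[CH:6]=[CH:2][C@H:7]1C(=O)O2`? A six-membered carbon ring runs through C1, C6, C2, C7, C9 and C3, and the ester group spans C1 and C7 as a bridge. C1, C3, C7 and C9 are now saturated carbons, each with one hydrogen.

Electronic energies in the gas phase, barriers from the separated molecules; both levels on geometries from B3LYP-D3(BJ)/def2-SVP.

The barrier of this step: 18.8 kcal/mol at B3LYP-D3(BJ)/def2-SVP; 22.6 kcal/mol at ωB97M-V/def2-TZVP; the move, +3.8 kcal/mol.

The class's own record, 180 steps computed alike: a median move of +4.7 kcal/mol, eight of ten from +3.9 kcal/mol to +6.2 kcal/mol: this step lies under the lower end of that span.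

For a next step computed alike expect the barrier at ωB97M-V/def2-TZVP within 1.5 kcal/mol of its barrier at B3LYP-D3(BJ)/def2-SVP plus the class's median: in the class itself that held for eight of ten or more of the steps.

3.8 kcal/mol is this step's miss with nothing added, 0.9 kcal/mol its miss with the median added (18.8 kcal/mol gives 23.5 kcal/mol, against 22.6 kcal/mol at ωB97M-V/def2-TZVP); the second is within the allowance; the allowance is the greater distance from the median to an end of the span, so a step past the end nearer the median may still lie within it.

This step is one of the 180 steps counted.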